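The structures as drawn place an acetyl group on one reacting carbon and a methoxymethyl group on one reacting nitrogen: `CC(=O)/[CH:1]=[N+:5](/C)[O-:9].COC[N:8]=[CH2:3]>>COC[N:8]1[C@H:1](C(C)=O)[N:5](C)[O:9][CH2:3]1`. The step drawn here, read from left to right, is a 1,3-dipolar cycloaddition of a nitrone to an imine. In the nitrone, C1 bears the acetyl group and one hydrogen and is double-bonded to N5; N5 bears a methyl group and a formal positive charge, and O9, bonded to N5, bears a formal negative charge. In the imine, N8 bears the methoxymethyl group and is double-bonded to C3, a methylene end with two hydrogens. Two bonds form between the molecules: C1-N8 joins the nitrone's carbon to the imine's nitrogen, and O9-C3 joins the nitrone's oxygen to the imine's carbon. C1-N5 drops to a single bond, and N8-C3 drops to a single bond. At the saddle point the reacting atoms form a ring of five atoms, in the exo arrangement, with the methoxymethyl group on N8 pointing away from N5, and with the carbonyl group on C1 s-trans. The product, `COC[N:8]1[CH2:3][O:9][N:5](C)[C@H:1]1C(C)=O`, is a five-membered ring in which C1, now a stereocentre, bears N8 and N5 beside the acetyl group and its hydrogen, and C3 is a methylene group between O9 and N8, with no formal charge on N5 or O9. In this class two molecules meet at the saddle point; its barriers here are measured from the separated molecules, at B3LYP-D3(BJ)/def2-SVP, on that level's own geometries and harmonic frequencies, each gas ideal at 1 atm, 298.15 K. A Gibbs free energy of activation adds to the electronic barrier the changes in zero-point energy, thermal enthalpy and, times minus the temperature, entropy. The electronic barrier of this step, 9.6 kcal/mol, becomes 25.1 kcal/mol in free energy: the correction amounts to +15.5 kcal/mol. The entropy term alone comes to +14.6 kcal/mol: at the saddle point two molecules move as one unit, and free motion has turned into vibration. In the 64 steps counted for this class the median correction is +15.0 kcal/mol, four in five from +14.4 kcal/mol to +15.8 kcal/mol; this step's correction lies inside that range. The rule to carry over: electronic barrier plus 15.0 kcal/mol gives the barrier in free energy, within 0.8 kcal/mol for at least four in five counted steps. Tried on this step: 9.6 kcal/mol and 15.0 kcal/mol add up to 24.6 kcal/mol; the calculation gives 25.1 kcal/mol: 0.5 kcal/mol off, inside the margin.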